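Problem. For the step `O=[C:1]([CH:2]=[CH2:7])[CH2:5]O>>O=[C:1]=[CH:2][CH2:7][CH2:5]O`, how high is the barrier, and where between reactant and product does the transition state stand? On the convention of the answer: energies are given in electronic energy at B3LYP-D3/TZVP in the gas phase, unless something else is named, and a barrier is counted from the reactant as the data set optimised it on its own. The saddle point and the energies, at B3LYP-D3/TZVP, come from the RGD1 data set, which assigned the saddle point to this reaction with a trained classifier and reports no path followed from it at a DFT level; ours, on the data set's geometries, are the bond orders and charges, at B3LYP-D3(BJ)/def2-SVP.

Solution. The structures come before any number. The reactant `[CH2:7]=[CH:2][C:1](=O)[CH2:5]O` holds a carbonyl carbon, C1, that carries two carbon groups: the vinyl group made of C2 and C7, and the hydroxymethyl carbon C5. In the product `O=[C:1]=[CH:2][CH2:7][CH2:5]O` the hydroxymethyl carbon is bonded to C7, and C1 has only the oxygen and C2 as neighbours. Between the two pictures C5-C1 breaks and C5-C7 forms. C1-C2 rises to a double bond, and C2-C7 drops to a single bond. The four reacting atoms C1, C2, C7 and C5 make a ring of four at the saddle point, and no hydrogen changes its place.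

What height would one give such a step from the structures alone? The forecaster reasoned that a saturated carbon has to keep partial bonding to both ends of the three-carbon unit through a single orbital. It reasoned that the orbital phases of such a shift would be unfavourable. The forecaster mistakenly judged that the hydroxyl group on C5 could not stabilise the migrating carbon, though an oxygen lone pair can stabilise radical or cationic character there; it also judged that the carbonyl oxygen would not ease the bonding problem at the saddle point. A very demanding step was therefore expected.

The calculation gives a barrier of 80.9 kcal/mol in electronic energy at B3LYP-D3/TZVP in the gas phase (above the reactant as the data set optimised it on its own). On the height: the blind forecast of 60.0 kcal/mol for the barrier in electronic energy at B3LYP-D3/TZVP in the gas phase (above the reactant as the data set optimised it on its own) lies 20.9 kcal/mol under the calculated value.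

The two sides of the reaction can be compared next. The calculation gives a 2.3 kcal/mol reaction energy in electronic energy at B3LYP-D3/TZVP in the gas phase (between the molecules of the two sides, each as the data set optimised it on its own). For the way back it gives a 78.6 kcal/mol reverse barrier in electronic energy at B3LYP-D3/TZVP in the gas phase (above the product as the data set optimised it on its own).

Now the geometry of the four-membered ring. The forecaster expected the step to cost energy, so the saddle point should lie toward the product side. It reasoned that C5 would therefore sit somewhat closer to C7 than to C1, and that both partial bonds should be stretched beyond a normal single bond while keeping real overlap.

At the saddle point the calculation finds lengths of 2.37 Å for C5-C7 and 2.26 Å for C5-C1 at the transition state. On the forming bond: the forecast of 2.10 Å for C5-C7 is 0.27 Å shorter than the calculated value. On the breaking bond: the forecast of 2.25 Å for C5-C1 is 0.01 Å shorter than the calculated value and counts as a hit.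

How far has each bond changed at the saddle point? For what follows, charges are IAO charges and bond orders are Wiberg bond orders in the IAO basis, at B3LYP-D3(BJ)/def2-SVP on the data set's geometries. The calculation shows C5-C7 with a bond order of 0.37 at the transition state and C5-C1 with a bond order of 0.34. As shares of the whole change: C5-C7 stands at 37% of its change in bond order, and C5-C1 stands at 65% of its change in bond order. On the two bonds set side by side: C5-C1 is further along than C5-C7 at the transition state. The two bonds of the carbon backbone appear as C1-C2 with a bond order of 1.48 at the transition state and C2-C7 with a bond order of 1.33. The charges on the three carbons of the shift are C5 with a charge of -0.15 e, C1 with a charge of 0.36 e and C7 with a charge of -0.18 e.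

The position of the saddle point is the last question. The calculation finds that on average the two forming and breaking bonds stand at 51% of their change in bond order.

In short: a barrier of 80.9 kcal/mol in electronic energy at B3LYP-D3/TZVP in the gas phase (above the reactant as the data set optimised it on its own); a central transition state.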